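I begin with what the forecaster had. It had the structures, the bonds that change, the level and the medium. It had no number from the calculation. I read the same drawing: `[H]/N=[CH:7]\[C:5](C)(C)[CH2:8][NH:1]C>>C[C:5](C)=[CH2:8].[H]/N=[CH:7]\[NH:1]C`.

I go through the reactant atom by atom. C5 is quaternary and carries two methyl groups, C7 and C8. C7 is the imine carbon. C8 is a methylene joined to N1, and N1 carries a methyl group and a hydrogen. Now the changes. N1-C7 forms. C5-C7 breaks. C8-N1 breaks. C5-C8 rises to a double bond. The atoms C5, C7, N1 and C8 form a ring of four atoms at the transition state. C7 ends up bonded to two nitrogens.

Now I retell the forecaster's reasoning. The forecaster reasoned that such a four-atom array would overlap poorly. The forecaster thought the lone pair of N1 could help by adding to the electrophilic C7. It thought the two methyl groups on C5 would stabilise the developing alkene. The forecaster argued that breaking two single bonds for one new bond should still show up heavily in the barrier. The forecaster expected C5-C7 to be strongly stretched, since its cleavage releases the alkene. It expected C8-N1 to be less extended, because the nitrogen should stay partly bonded to both carbons during the transfer. The forecaster concluded that the transition state should sit centrally, with breaking and forming about equally advanced.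

Now I turn to the calculation. I fix the convention: energies are given in electronic energy at M06-2X/def2-TZVP//B3LYP-D3(BJ)/def2-SVP in the gas phase, unless something else is named, and a barrier is counted from the minimum at the reactant end of the path. I take the height of the step now. The climb comes out as a barrier in electronic energy above the minimum at the reactant end of the path at M06-2X/def2-TZVP//B3LYP-D3(BJ)/def2-SVP in the gas phase that comes to 71.6 kcal/mol. The blind forecast of 50.0 kcal/mol for the barrier in electronic energy above the minimum at the reactant end of the path at M06-2X/def2-TZVP//B3LYP-D3(BJ)/def2-SVP in the gas phase came out 21.6 kcal/mol too low. I note the two ends of the path as well. The step as a whole carries a reaction energy of 5.4 kcal/mol in electronic energy between the minima at the two ends of the path at M06-2X/def2-TZVP//B3LYP-D3(BJ)/def2-SVP in the gas phase.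

I go to the geometry and take the carbon-carbon bond that breaks. The path opens with a C5-C7 distance of 1.52 Å at the reactant end of the path, and then comes a C5-C7 distance of 2.06 Å at the transition state. The forecast of 2.15 Å for C5-C7 came out 0.09 Å too long, which counts as a hit. I move to the carbon-nitrogen bond that breaks. Here I read a C8-N1 distance of 1.44 Å at the reactant end of the path, and then a C8-N1 distance of 1.83 Å at the transition state. The forecast of 1.95 Å for C8-N1 came out 0.12 Å too long, which counts as a hit. I check the new bond too. It stands at an N1-C7 distance of 1.53 Å, and then at an N1-C7 distance of 1.37 Å at the product end of the path.

Lengths are settled, so I turn to the bonding itself. I need one definition here: by bond order is meant the Wiberg bond order in the IAO basis, by charge the IAO charge, at B3LYP-D3(BJ)/def2-SVP. The three bonds on my list show an N1-C7 bond order of 0.85 at the transition state, a C5-C7 bond order of 0.40 and a C8-N1 bond order of 0.56. The alkene bond stands at a C5-C8 bond order of 1.23. I set the atoms beside each other next. I pair C5 with a charge of 0.00 e at the reactant end of the path with C5 with a charge of -0.12 e at the transition state. I pair N1 with a charge of -0.39 e at the reactant end of the path with N1 with a charge of -0.23 e at the transition state.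

What moves at the top of the climb? The saddle point carries a single imaginary frequency of 631i cm-1. C8-N1 makes up 54% of the stretching of the three forming and breaking bonds in the imaginary mode. C5-C7 makes up 41% of the stretching of the three forming and breaking bonds in the imaginary mode. N1-C7 makes up 5% of the stretching of the three forming and breaking bonds in the imaginary mode.

I commit to the sequence now. The path has a single stage. Along the path N1-C7 changes before C5-C7. Along the path C8-N1 lags behind N1-C7. How far has each bond come? I go bond by bond. N1-C7 has covered 71% of the way to its product bond order at the transition state. C5-C7 has covered 59% of the way to its product bond order. C8-N1 has covered 46% of the way to its product bond order. One figure covers all three: the three forming and breaking bonds have made 59% of their change in bond order on average. Now the place of the saddle point on the path: the blind forecast that the transition state would be central holds: the transition state is central.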